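`[H]/N=[C:5]([C:3](=O)[CH3:1])\[CH:2]=[N:7]/[H]`

Six atoms form the ring in which the bonds change: H1, C1, C3, C5, C2 and N7. In the reactant `[H]/N=[C:5]([C:3](=O)[CH3:1])\[CH:2]=[N:7]/[H]` the methyl carbon C1 carries H1 and is joined to the carbonyl carbon C3. C3 is joined to C5, an imine carbon that also holds C2. C2 is doubly bonded to N7, the nitrogen of the second imine group. The whole change is `[H]/N=[C:5]([C:3](=O)[CH3:1])\[CH:2]=[N:7]/[H]>>O=[C:3]=[CH2:1].N=[C:5]=[CH:2][NH2:7]`.

Read off the drawn structures, three bonds are made or lost. N7-H1 forms. C1-H1 breaks. C3-C5 breaks, and with it the molecule parts into two fragments, `[CH2:1]=[C:3]=O` and `N=[C:5]=[CH:2][NH2:7]`. Around the ring the remaining three bonds shift. C1-C3 rises to a double bond. C5-C2 rises to a double bond. C2-N7 drops to a single bond. The oxygen on C3 and the imine nitrogen on C5 stay attached throughout and lie outside the ring.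

Several things are open. Where on the path does the transition state lie? How high is the barrier? Do the bonds change in one stage or in several? Which of the two breaking bonds has come further at the saddle point? Where does the hydrogen stand at each end of the stretch?

Two conventions come in at this point. For the energies, what follows is electronic energy at B3LYP-D3(BJ)/def2-SVP in the gas phase wherever nothing else is named, with each barrier counted from the minimum at the reactant end of the path. For the bonds, by bond order is meant the Wiberg bond order in the IAO basis, by charge the IAO charge.

The walk begins near the reactant end, and the things to look at there are the gap between N7 and H1 and the length of the carbon-carbon bond that holds the two fragments. The calculation places a point here: 26% into the stretch of the path in which the bonds change, the electronic energy at B3LYP-D3(BJ)/def2-SVP in the gas phase stands at 45.4 kcal/mol above the minimum at the reactant end of the path; N7-H1 is 1.88 Å long (bond order 0.04), C1-H1 is 1.10 Å long (0.90), C3-C5 is 1.99 Å long (0.61).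

Next comes the saddle point itself. According to the calculation, the transition state comes at 65% of the stretch of the path in which the bonds change, and judged by how far the bond changes have come, the transition state is central. The top of the path amounts to a 74.4 kcal/mol barrier in electronic energy above the minimum at the reactant end of the path at B3LYP-D3(BJ)/def2-SVP in the gas phase. A single-point energy on the same geometries gives a 79.1 kcal/mol barrier in electronic energy above the minimum at the reactant end of the path at ωB97M-V/def2-TZVP//B3LYP-D3(BJ)/def2-SVP in the gas phase.

As for the manner of the change, the calculation finds that along the path the bonds change in one stage. For the two breaking bonds it finds that C3-C5 is further along than C1-H1 at the transition state. Each bond also has its own mark on the path. In the calculation C3-C5 reaches half of its change at 40% of the stretch of the path in which the bonds change. For the hydrogen's old bond, C1-H1 reaches half of its change at 65% of that stretch, and for its new one, N7-H1 reaches half of its change at 66% of that stretch.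

What remains is the product end, where the question is where H1 now stands and what separates C3 from C5. The calculation gives a point close to the end of the stretch: 98% into the stretch of the path in which the bonds change, the electronic energy at B3LYP-D3(BJ)/def2-SVP in the gas phase stands at 53.3 kcal/mol above the minimum at the reactant end of the path; N7-H1 is 1.03 Å long (bond order 0.85), C1-H1 is 1.95 Å long (0.06), C3-C5 is 2.69 Å long (0.03).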